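`[CH:2]#[N+:7][CH2-:8].CO[C:6](C)=[CH2:3]`

The bonds that have to be made are C2-C6 and C8-C3, and none has to be broken outright in the reaction as drawn, `[CH:2]#[N+:7][CH2-:8].CO[C:6](C)=[CH2:3]>>CO[C@@:6]1(C)[CH:2]=[N:7][CH2:8][CH2:3]1`. As drawn, from left to right, this step is a 1,3-dipolar cycloaddition of a nitrile ylide to an alkene.

One reactant is a chain of three heavy atoms. At one end stands C2, which bears one hydrogen and is triply bonded to N7. N7 is the middle atom, carries the formal positive charge and bears no hydrogen. At the other end stands C8, a methylene carbon with the formal negative charge, singly bonded to N7. The other reactant is an alkene whose double bond joins C3 to C6. C3 is a terminal methylene carbon with two hydrogens and no substituent. C6 bears no hydrogen: it carries a methyl group and a methoxy group, the oxygen of which is bonded directly to C6.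

The labels pair the ends of the chain with the ends of the double bond. C2-C6 forms between the carbon with one hydrogen and the carbon with two substituents, while C8-C3 forms between the two methylene carbons. C6-C3 drops to a single bond.

The product is neutral and holds a new five-membered ring of C6, C2, N7, C8 and C3. C2 is doubly bonded to N7 in this ring, and C6 is a quaternary ring carbon, drawn as a stereocentre of one configuration.

Counted from the separated molecules: electronic energies, gas phase, geometries from B3LYP-D3(BJ)/def2-SVP throughout. From B3LYP-D3(BJ)/def2-SVP to B3LYP-D3(BJ)/def2-TZVP this step's barrier goes from 10.7 kcal/mol to 12.5 kcal/mol: by +1.8 kcal/mol. The class's own record, 104 steps computed alike: a median move of +1.8 kcal/mol, eight of ten from +1.4 kcal/mol to +2.2 kcal/mol: this step lies inside that span. What to allow for on a next step of this class computed alike: 0.4 kcal/mol around the barrier at B3LYP-D3(BJ)/def2-SVP with the class's median added, as in eight of ten or more of these steps. On this step itself 10.7 kcal/mol with the median added gives 12.5 kcal/mol, 0.0 kcal/mol from the 12.5 kcal/mol at B3LYP-D3(BJ)/def2-TZVP: within that allowance; taken as it is, the barrier at B3LYP-D3(BJ)/def2-SVP misses that at B3LYP-D3(BJ)/def2-TZVP by 1.8 kcal/mol; this step is one of the 104 steps counted.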